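The forecaster thought at once of an allyl group moving from sulfur to carbon. I start where it started, with the structures. The reactant is `C=CCSC(=C)C`. The product is `C=CCCC(C)=S`. With labels the whole change reads `C[C:2]([S:9][CH2:7][CH:4]=[CH2:3])=[CH2:5]>>C[C:2](=[S:9])[CH2:5][CH2:3][CH:4]=[CH2:7]`.

I read the bonds off the drawing. S9 carries the allyl chain through C7. C7 is joined to C4, and C4 to the terminal C3. On the other side S9 sits on C2, which bears a methyl group and the methylene C5. C5-C3 forms. S9-C7 breaks. C2-S9 rises to a double bond. C7-C4 rises to a double bond. C5-C2 drops to a single bond. C4-C3 drops to a single bond. The reacting atoms C5, C2, S9, C7, C4 and C3 make a ring of six atoms at the transition state, and its shape is a boat.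

Now the forecast. The forecaster reasoned that the bond from sulfur to the allyl carbon is long and weak, so that stretching it should cost less than in the oxygen analogue. It reasoned that the polarizable vinyl sulfide would stabilise the cyclic array. The forecaster thought the methyl group on C2 would take a little off the barrier. It expected the boat to cost extra over a chair, so that the barrier should be raised by that amount. The forecaster argued that the thione double bond is weak, so that the product should exert no strong pull on the transition state toward the reactant side. It expected the new carbon-carbon contact to be long. It expected the sulfur-carbon bond to be stretched from an already long start. Both bonds should then stand about midway in their change, and the forecaster concluded that the transition state would be central.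

I go to the geometry. The breaking bond starts with S9-C7 measuring 1.83 Å at the reactant end of the path. The optimised saddle point has S9-C7 measuring 2.43 Å at the transition state. On that distance, the forecast of 2.45 Å for S9-C7 came out 0.02 Å too long, which counts as a hit. The other contact comes next, and the same structure shows C5-C3 measuring 2.21 Å. The forecast of 2.27 Å for C5-C3 came out 0.06 Å too long, which counts as a hit. The path then arrives at C5-C3 measuring 1.55 Å at the product end of the path.

How high is the climb? A convention is needed: barriers are counted from the minimum at the reactant end of the path; unless something else is named they are given in electronic energy, in the gas phase, at ωB97M-V/def2-TZVP//B3LYP-D3(BJ)/def2-SVP. The calculation gives a barrier of 31.6 kcal/mol in electronic energy above the minimum at the reactant end of the path at ωB97M-V/def2-TZVP//B3LYP-D3(BJ)/def2-SVP in the gas phase. Set against this number, the blind forecast of 31.0 kcal/mol for the barrier in electronic energy above the minimum at the reactant end of the path at ωB97M-V/def2-TZVP//B3LYP-D3(BJ)/def2-SVP in the gas phase came out 0.6 kcal/mol too low, which counts as a hit. Across the step I find a reaction energy in electronic energy between the minima at the two ends of the path at ωB97M-V/def2-TZVP//B3LYP-D3(BJ)/def2-SVP in the gas phase that comes to -3.2 kcal/mol. As for the course of the path, the path has a single stage.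

How far have the bonds come at the top? One definition before I answer: by bond order is meant the Wiberg bond order in the IAO basis, by charge the IAO charge, at B3LYP-D3(BJ)/def2-SVP. The saddle point carries a C5-C3 bond order of 0.39 at the transition state and an S9-C7 bond order of 0.41. In terms of progress, C5-C3 stands at 40% of its change in bond order, and S9-C7 stands at 59% of its change in bond order. By the same count, the two forming and breaking bonds have made 49% of their change in bond order on average. Where the transition state lies along the path is the remaining question: the blind forecast that the transition state would be central holds: the transition state is central.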